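`C=C(F)/[CH:6]=[CH:1]\[CH:7]=[CH:5]/[CH3:3]>>C=C(F)[CH2:6]/[CH:1]=[CH:7]\[CH:5]=[CH2:3]`

`C=C(C(=O)OC)/[CH:6]=[CH:1]\[CH:7]=[CH:5]/[CH3:3]>>C=C(C(=O)OC)[CH2:6]/[CH:1]=[CH:7]\[CH:5]=[CH2:3]`

The pair shown is made of two reactions of a single class: from left to right as drawn, a [1,5]-sigmatropic hydrogen shift each time.

The single change between the two structures is one group: the fluoro member carries a fluorine atom where the methoxycarbonyl member carries a methoxycarbonyl group. On the left-hand side of each reaction stands an open-chain triene, with a methyl carbon, C3, at one end of the chain and the alkene unit bearing the changed group at the other. On the right-hand side stands an isomer of that triene, in which C3 is a methylene end and C6, an alkene carbon on the left, is a saturated carbon bearing the former H3. In both reactions, H3-C6 forms and H3-C3 breaks. C3-C5 rises to a double bond, and so does C7-C1. C5-C7 drops to a single bond, and so does C1-C6. In both members and on both sides, the changed group stands on the unlabelled alkene carbon that also bears a methylene end. That carbon is bonded to C6, so the group is attached next to an atom whose bonds change, and no bond of the group itself changes. It lies at the end of the chain opposite C3.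

The four reaction energies are electronic energies, computed for the gas phase; at neither level is a structure relaxed again: reactants and products stand as optimised at B3LYP-D3(BJ)/def2-SVP; reaction energies are ranked with their signs, the more negative being the lower, and not ranked at 1.0 kcal/mol or less apart; for both members the reaction energy is taken between the reactant and the product, each at its lowest located minimum, right-hand side less left-hand side.

Taken at M06-2X/def2-TZVP, the reaction energy is 3.3 kcal/mol in the fluoro member's case and 2.0 kcal/mol in the methoxycarbonyl member's: the methoxycarbonyl member is lower in reaction energy by 1.3 kcal/mol.

The fluoro member has a reaction energy of 2.4 kcal/mol at ωB97M-V/def2-TZVP, the methoxycarbonyl member one of 1.3 kcal/mol: a difference of 1.1 kcal/mol, and the methoxycarbonyl member lies lower.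

Run the methoxycarbonyl member's reaction forwards and the fluoro member's backwards, on paper: the energy of that exchange is the methoxycarbonyl member's reaction energy less the fluoro member's.

The fluoro member's reaction energy shifts by -0.9 kcal/mol between M06-2X/def2-TZVP and ωB97M-V/def2-TZVP; the methoxycarbonyl member's shifts by -0.7 kcal/mol; the difference reads -1.3 kcal/mol at M06-2X/def2-TZVP and -1.1 kcal/mol at ωB97M-V/def2-TZVP and so changes by 0.2 kcal/mol.

In this class, where 146 pairs of 105 reactions are counted, one reaction energy shifts by 0.6 kcal/mol and a pair's difference by 0.2 kcal/mol (median sizes); in eight pairs out of ten the difference changes by 0.6 kcal/mol at most; a lower member can be named at M06-2X/def2-TZVP in 65 pairs: at ωB97M-V/def2-TZVP the same member is lower in 63, the other in none, and the call is too close in 2; this pair was itself counted.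

In the case of one more pair from this class, the difference at M06-2X/def2-TZVP serves as the estimate at ωB97M-V/def2-TZVP, to within 0.6 kcal/mol eight times out of ten; the ranking is kept in 63 of 65 ranked pairs; one reaction energy alone shifts by 0.6 kcal/mol in the median, at least double the 0.2 kcal/mol of a difference; agreement between the two settings is counted; the accuracy of either level is a separate matter.

This pair's own difference changes by 0.2 kcal/mol between the two settings, within the rule's 0.6 kcal/mol; at M06-2X/def2-TZVP as at ωB97M-V/def2-TZVP, the lower reaction energy belongs to the methoxycarbonyl member.

How often such an estimate holds was counted on some computed cases of the class; for further cases it may hold less often.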